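`[BH3-:5][NH3+:9].COC[C:4](c1ccc(F)cc1)=[O:1]>>[BH2:5][NH2:9].COC[C@@H:4](c1ccc(F)cc1)[OH:1]`

`[BH3-:5][NH3+:9].COC[C:4](c1cc(F)cc(F)c1)=[O:1]>>[BH2:5][NH2:9].COC[C@H:4](c1cc(F)cc(F)c1)[OH:1]`

Each of the two reactions drawn here, read from left to right, is a transfer of two hydrogens from an amine borane to a carbonyl group.

The single change between the two structures lies in the fluorine substitution of the aryl ring on C4. The 4-fluorophenyl member carries one fluorine, para to the ring carbon bonded to C4; the 3,5-difluorophenyl member carries two fluorines, both meta to that ring carbon, and a hydrogen at the para position. The aryl ring is bonded directly to C4, an atom that gains a bond, and the fluorines sit on ring carbons two or three ring bonds from that attachment point. The hydrogen source in both members is ammonia borane, in which B5 is bonded to N9, H5 sits on B5 and H9 sits on N9. It is drawn with a formal negative charge on B5 and a formal positive charge on N9. The other partner is an aryl ketone: C4 is the carbonyl carbon, double-bonded to O1, and it also bears a methoxymethyl group. In both reactions B5-H5 and H9-N9 break, H5-C4 and H9-O1 form, and C4-O1 drops to a single bond. The products are aminoborane, in which B5 and N9 carry no formal charge, and a secondary alcohol, whose C4 bears the former H5, the hydroxyl oxygen O1, the methoxymethyl group and the aryl ring.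

The zero of both barriers is the separated molecules; one set of geometries, from B3LYP-D3(BJ)/def2-SVP, serves both levels; every barrier below is an electronic energy in the gas phase; gaps of 1.0 kcal/mol or less are left uncalled.

At M06-2X/def2-TZVP the calculation gives 5.2 kcal/mol for the 4-fluorophenyl member and 3.8 kcal/mol for the 3,5-difluorophenyl member, a gap of 1.4 kcal/mol with the 3,5-difluorophenyl member as the lower.

At ωB97M-V/def2-TZVP one finds a barrier of 6.9 kcal/mol for the 4-fluorophenyl member and of 5.7 kcal/mol for the 3,5-difluorophenyl member, a gap of 1.2 kcal/mol with the 3,5-difluorophenyl member as the lower.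

The barriers move by +1.7 kcal/mol for the 4-fluorophenyl member and by +1.9 kcal/mol for the 3,5-difluorophenyl member between M06-2X/def2-TZVP and ωB97M-V/def2-TZVP; taken as the 3,5-difluorophenyl member's barrier less the 4-fluorophenyl member's, the gap is -1.4 kcal/mol at M06-2X/def2-TZVP and -1.2 kcal/mol at ωB97M-V/def2-TZVP, a move of 0.2 kcal/mol.

For the 85 pairs counted in this class, which 88 reactions make up, a gap moves by 0.2 kcal/mol in the median where a barrier moves by 1.9 kcal/mol (sizes alone), and by 0.3 kcal/mol or less in eight pairs of ten; the order that is called at M06-2X/def2-TZVP, in 49 pairs, stands at ωB97M-V/def2-TZVP in 48, is turned round in none and is too close to call in 1; this pair is among those counted.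

For a further pair of this class, what the gap is at M06-2X/def2-TZVP serves as the estimate at ωB97M-V/def2-TZVP, and 0.3 kcal/mol is what eight of ten keep within; the barriers themselves move at least twice as far: 1.9 kcal/mol in the median against 0.2 kcal/mol; what is counted is how the change of level carries through a pair, not the error of either level.

Here the gap moves by 0.2 kcal/mol and so lies within the 0.3 kcal/mol that eight of ten keep; the pair's order holds: the 3,5-difluorophenyl member has the lower barrier at M06-2X/def2-TZVP and at ωB97M-V/def2-TZVP.

How often such an estimate holds was counted on some computed cases of the class; for further cases it may hold less often.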